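What happens when this diene meets this nitroso molecule?

Begin with the ring of atoms in which the bonds change, and read it from the reaction as drawn: `C[C:4]1=[CH:2][CH:7]=[CH:3]C1.C[N:1]=[O:6]>>C[C@:4]12C[C@H:3]([CH:7]=[CH:2]1)[O:6][N:1]2C`. The step drawn here, read from left to right, is a hetero-Diels-Alder reaction of a diene with a heterodienophile. At the saddle point C4, C2, C7, C3, O6 and N1 form that ring of six atoms, exo in shape. In the five-membered diene, C4 bears a methyl group and a double bond to C2, C7 a double bond to C3, and a methylene carbon joins C3 to C4. The heterodienophile carries a methyl group on N1, which is double-bonded to O6. Two bonds form, C4-N1 and C3-O6. N1-O6, C4-C2 and C7-C3 each drop to a single bond, and C2-C7 rises to a double bond. What is new in the product is a nitrogen-oxygen bridge across the old ring: C4 bears the methyl group and N1, C3 bears O6.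

Both barriers count from the separated molecules, at B3LYP-D3(BJ)/def2-SVP in the gas phase, with geometries and harmonic frequencies of that level; in this class two molecules meet at the saddle point. A barrier with zero-point energy is the electronic barrier plus the change in the energy that vibrations retain at absolute zero. This step has an electronic barrier of 13.1 kcal/mol; with zero-point energy it stands at 15.4 kcal/mol: a correction of +2.3 kcal/mol. +2.0 kcal/mol is the median correction over 630 of the class's steps, and +1.4 kcal/mol to +2.5 kcal/mol holds four in five of them; the step told here lies inside that range. With 2.0 kcal/mol added, the electronic barrier met the barrier with zero-point energy within 0.6 kcal/mol in at least four of five counted steps; the same serves for a further step of the class. Here: 15.1 kcal/mol by the sum, 15.4 kcal/mol by the calculation: 0.3 kcal/mol apart, inside the margin.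

How often such an estimate holds was counted on some computed cases of the class; for further cases it may hold less often.

This step's electronic barrier is better taken from ωB97M-V/def2-TZVP, which on the same geometries gives 21.6 kcal/mol.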